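As drawn, the azide `Cc1ccc([N:7]=[N+:2]=[N-:9])cc1` carries a para-methylphenyl ring on N7, while N9 is the free end and N2 lies between them. In the enal `C/[CH:5]=[CH:3]/C=O`, C5 bears a methyl group and C3 bears the aldehyde group. Two bonds form, N7-C5 and N9-C3, and the product `Cc1ccc(N2N=N[C@@H](C=O)[C@@H]2C)cc1` contains a ring of five atoms in which the aryl-bearing nitrogen stands next to the methyl-bearing carbon. The path treated is the one in which the aldehyde's carbonyl group is s-cis to the reacting double bond at the saddle point.

The forecaster reasoned that the aldehyde group would ease the addition relative to a plain alkene. It thought that the methyl group on C5 would add some cost and that the aryl azide should be a sluggish dipole. For the reaction energy, the forecaster argued that two pi bonds would be traded for two sigma bonds. It reasoned that the stabilisation of the azide and the conjugation of the enal would be given up, so that the release of energy should stay below that of other dipolar cycloadditions.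

A convention is needed at this point: the level is ωB97M-V/def2-TZVP//B3LYP-D3(BJ)/def2-SVP in the gas phase and the energies are given in electronic energy, unless something else is named; a barrier is counted from the separated molecules. With that fixed, the calculation gives a barrier of 17.1 kcal/mol in electronic energy above the separated molecules at ωB97M-V/def2-TZVP//B3LYP-D3(BJ)/def2-SVP in the gas phase. On the height of the saddle point, the blind forecast of 17.0 kcal/mol for the barrier in electronic energy above the separated molecules at ωB97M-V/def2-TZVP//B3LYP-D3(BJ)/def2-SVP in the gas phase was 0.1 kcal/mol too low, which counts as a hit. The energy change of the step is a reaction energy in electronic energy between the separate, relaxed molecules of the two sides at ωB97M-V/def2-TZVP//B3LYP-D3(BJ)/def2-SVP in the gas phase that comes to -26.3 kcal/mol. The blind forecast of -25.0 kcal/mol for the reaction energy in electronic energy between the separate, relaxed molecules of the two sides at ωB97M-V/def2-TZVP//B3LYP-D3(BJ)/def2-SVP in the gas phase was 1.3 kcal/mol too high, which counts as a hit.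

The same saddle point can be quoted from another zero. The two partners form a complex, and from there one finds a barrier of 21.4 kcal/mol in electronic energy above the complex of the two partners at ωB97M-V/def2-TZVP//B3LYP-D3(BJ)/def2-SVP in the gas phase. At the level of the geometries, counted from the complex of the two partners the barrier in electronic energy at B3LYP-D3(BJ)/def2-SVP in the gas phase is 6.9 kcal/mol higher than counted from the separated molecules. Keep basis-set superposition in mind: with a double-zeta basis, partners that sit close use each other's basis functions, so the complex and the saddle point both come out a few kcal/mol too low relative to the separated molecules.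

The remaining variable is the level applied to fixed geometries: on the geometries optimised at B3LYP-D3(BJ)/def2-SVP, the saddle point's and those of the minima on both sides, the barrier in electronic energy above the separated molecules in the gas phase comes to 11.8 kcal/mol at B3LYP-D3(BJ)/def2-SVP, 20.2 kcal/mol at M06-2X/def2-TZVP, 20.0 kcal/mol at ωB97X-D/def2-TZVP and 17.1 kcal/mol at ωB97M-V/def2-TZVP. Against the geometry's own level, going from B3LYP-D3(BJ)/def2-SVP to M06-2X/def2-TZVP//B3LYP-D3(BJ)/def2-SVP, in electronic energy in the gas phase, raises the barrier, counted from the separated molecules, by 8.3 kcal/mol. Likewise, going from B3LYP-D3(BJ)/def2-SVP to ωB97X-D/def2-TZVP//B3LYP-D3(BJ)/def2-SVP, in electronic energy in the gas phase, raises the barrier, counted from the separated molecules, by 8.2 kcal/mol.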